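In `C[Si](C)(C)O[C@H]1C[C@H:9]2[CH:1]=[N:8][C@@H:6]1[N:3]=[N:4]2>>C[Si](C)(C)O[C@H]1C[CH:9]=[CH:1][N:8]=[CH:6]1.[N:4]#[N:3]`, the bonds that have to be broken are C9-N4 and N3-C6, and the bonds to be made are new pi bonds between atoms already joined. The step drawn here, read from left to right, is a retro-Diels-Alder loss of dinitrogen from the bicyclic adduct of an azine and an alkene. The reactant `C[Si](C)(C)O[C@H]1C[C@H:9]2[CH:1]=[N:8][C@@H:6]1[N:3]=[N:4]2` is bicyclic, with C9 and C6 as its bridgeheads, each bearing one hydrogen. Three two-atom bridges join them: N4 and N3, doubly bonded to each other; C1 and N8, also doubly bonded; and a saturated two-carbon bridge. The carbons of that bridge are a methylene group on C9 and, on C6, a ring carbon bearing a hydrogen and a trimethylsilyloxy group. C1 carries one hydrogen, and N8 carries none. N4 and N3 leave as dinitrogen, `N#N`, with a triple bond between them. The other product, `C[Si](C)(C)O[C@@H]1[CH:6]=[N:8][CH:1]=[CH:9]C1`, is a monocyclic six-membered ring with N8 as its one nitrogen. In it C9-C1 rises to a double bond, C6-N8 rises to a double bond, and N8-C1 drops to a single bond. C9 and C6 each now bear one hydrogen and two ring neighbours. On geometries from B3LYP-D3(BJ)/def2-SVP throughout: electronic energies in the gas phase, with barriers from the reactant at its lowest located minimum. At B3LYP-D3(BJ)/def2-SVP this step's barrier is 7.4 kcal/mol, at B3LYP-D3(BJ)/def2-TZVP 6.0 kcal/mol: a move by -1.4 kcal/mol. The 376 steps of its class computed alike show -1.3 kcal/mol in the median for that change, eight of ten between -1.5 kcal/mol and -1.1 kcal/mol: this step lies inside that span. For a next step of this class computed alike, add the class's median to its barrier at B3LYP-D3(BJ)/def2-SVP and allow 0.2 kcal/mol either way for the barrier at B3LYP-D3(BJ)/def2-TZVP: the sum lay that near in eight of ten or more of the steps counted. Left as it stands, this step's 7.4 kcal/mol at B3LYP-D3(BJ)/def2-SVP lies 1.4 kcal/mol from its barrier at B3LYP-D3(BJ)/def2-TZVP; once the median is added the distance is 0.1 kcal/mol (the sum: 6.1 kcal/mol): within the allowance. This step is not among the 376 steps counted.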